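`COC(=O)[C:4]1=[C:2](c2cccc(Cl)c2)[CH2:6][O:7][C:1](=O)[CH2:3]1`

Bonds to deal with: C3-C1 breaks and C6-O7 breaks, and nothing forms between atoms that start apart. Four drawn bonds change order along with them: C3-C4 rises to a double bond, C2-C6 rises to a double bond, O7-C1 rises to a double bond, and C4-C2 drops to a single bond.

The reactant, with its labels, is `COC(=O)[C:4]1=[C:2](c2cccc(Cl)c2)[CH2:6][O:7][C:1](=O)[CH2:3]1`. Its ring has six members, five carbons and one oxygen, and it is a cyclic ester. Walking round from the ring oxygen: O7 is joined to C1, the carbonyl carbon of the ring, which also holds an exocyclic oxygen by a double bond. Next to C1 stands C3, a methylene carbon, then C4, then C2, then C6, a second methylene carbon, and C6 is joined back to O7.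

The substituents sit on the two neighbouring alkene carbons. C4 carries a methyl ester group. C2 carries a chlorophenyl ring, with the chlorine meta to the point of attachment. C3 and C6 carry two hydrogens each. The unlabelled atoms of the methyl ester group and of the aryl ring keep all their bonds as drawn.

Two molecules come out. C1 leaves with O7 and its carbonyl oxygen as carbon dioxide, `O=C=O`. The four carbons C3, C4, C2 and C6 stay behind as an open chain, the diene `[CH2:3]=[C:4]([C:2](=[CH2:6])c1cccc(Cl)c1)C(=O)OC`, with C3 and C6 as its methylene ends. The methyl ester group stays on C4, now an inner diene carbon beside the C3 end. The aryl ring stays on C2, the other inner carbon, beside the C6 end.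

A card of this reaction's class is counted over 38 reactions that we have computed ourselves, each with a path that joins its two ends; each is, as drawn, a retro-hetero-Diels-Alder loss of carbon dioxide from a 3,6-dihydro-2-pyranone to a diene; all of them start from a 3,6-dihydro-2-pyranone with groups at positions 4 and 5, and have an aryl or hetaryl group as their varied group. The level is ωB97M-V/def2-TZVP//B3LYP-D3(BJ)/def2-SVP in the gas phase, the energies are electronic, and a barrier counts from the minimum at the reactant end of the path. From 43.0 kcal/mol to 48.5 kcal/mol run the middle eight tenths of the card's barriers; the median of all is 44.5 kcal/mol. The card's test on itself: each member is left out in turn and given the median of the others; the mean absolute error is 1.7 kcal/mol, and 71% of the estimates lie within two kcal/mol. For this reaction the estimate, the median of the other members, is 44.5 kcal/mol. Its calculated barrier is 48.8 kcal/mol. Among the card's barriers this one lies over the upper end of the span that holds eight of ten. At 4.3 kcal/mol too low, the estimate's miss is larger than the card's mean error of 1.7 kcal/mol. At the saddle point, C3-C1: between 1.70 Å and 1.78 Å in eight of ten of the card's reactions, 1.75 Å by the card's estimate, 1.80 Å in the calculation; C6-O7: between 2.17 Å and 2.25 Å in eight of ten of the card's reactions, 2.22 Å by the card's estimate, 2.16 Å in the calculation. The saddle point is central, judged by how far the bond changes have come.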